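Look at the drawn structure of the reactant, `N/[C:8](=[N:7]\O)[C:5](=[O:6])[OH:4]`, and take stock of what sits where. C8 carries an amino group and is doubly bonded to N7. N7 in turn bears a hydroxyl group. Next to C8 stands C5, the carbon of a carboxylic acid group, with the carbonyl oxygen O6 and the hydroxyl oxygen O4 on it. Now look at the product, `N[C:8]([N:7](O)[OH:4])=[C:5]=[O:6]`. What has moved? The hydroxyl group of the acid. O4-N7 forms and C5-O4 breaks. C8-N7 drops to a single bond, and C5-C8 rises to a double bond. C5 ends up with a double bond on either side, and N7 ends up with two hydroxyl groups. The reacting atoms O4, C5, C8 and N7 close a ring of four atoms at the transition state.

What would you guess from the drawing alone? A forecaster who saw only the structures expected the hydroxyl group to bridge C5 and N7 in that ring of four with poor orbital overlap. The forecaster reasoned that the reactant gives up its delocalised array for a cumulated carbonyl unit and a nitrogen with repelling lone pairs next to it. It reasoned that the product should therefore lie high in energy, so that the transition state should look like the product. The forecaster pictured C5-O4 giving way first, with O4-N7 expected to close behind it. It thought that no intermediate would interrupt the path. On these counts together the forecaster expected a very costly climb.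

Now walk the path with me. Two conventions are needed: the level is B3LYP-D3(BJ)/def2-SVP in the gas phase and the energies are given in electronic energy, unless something else is named; a barrier is counted from the minimum at the reactant end of the path. Also, charges are IAO charges and bond orders are Wiberg bond orders in the IAO basis.

Where do O4 and its two partners stand at the start of the stretch? In the calculation, 1% into the stretch of the path in which the bonds change, the electronic energy at B3LYP-D3(BJ)/def2-SVP in the gas phase stands at 47.0 kcal/mol above the minimum at the reactant end of the path; O4-N7 is 2.19 Å long (bond order 0.04), C5-O4 is 1.38 Å long (1.04). Keep your eye on the same two distances and go to the other end. There, 99% into that stretch the energy stands at 84.3 kcal/mol; O4-N7 is 1.46 Å long (bond order 0.93), C5-O4 is 2.21 Å long (0.10).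

Where between these ends does the summit lie? The calculation answers that the transition state comes at 60% of the stretch of the path in which the bonds change. On its position, the blind forecast that the transition state would be late holds: judged by how far the bond changes have come, the transition state is late.

Do the two bonds to O4 change one after the other? The calculation says that C5-O4 reaches half of its change at 51% of the stretch of the path in which the bonds change, and that O4-N7 reaches half of its change at 55% of that stretch. On the sequence, the blind forecast that C5-O4 would change before O4-N7 along the path stays open: the calculation does not settle it.

Is there a resting place along the way? On the shape of the path, the forecast that the path would run in one stage holds: the path runs in one stage.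

How high is the summit? The calculation gives a barrier of 97.8 kcal/mol in electronic energy above the minimum at the reactant end of the path at B3LYP-D3(BJ)/def2-SVP in the gas phase. Beside it, on the same geometries, stands a barrier of 101.0 kcal/mol in electronic energy above the minimum at the reactant end of the path at ωB97M-V/def2-TZVP//B3LYP-D3(BJ)/def2-SVP in the gas phase. As for the height, the blind forecast of 68.0 kcal/mol for the barrier in electronic energy above the minimum at the reactant end of the path at B3LYP-D3(BJ)/def2-SVP in the gas phase came out 29.8 kcal/mol too low.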